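The bonds that have to be made and broken are named by the atom labels of the drawn reaction: `[BH3-:6][NH3+:3].C/[N:5]=[CH:8]/c1ccncc1>>[BH2:6][NH2:3].C[NH:5][CH2:8]c1ccncc1`. The step drawn here, read from left to right, is a transfer of two hydrogens from an amine borane to an imine. On the left stands the amine borane `[BH3-:6][NH3+:3]`, with B6 joined to N3, a formal negative charge on B6 and a formal positive charge on N3. Each of these two atoms carries three hydrogens, H6 among those on B6 and H3 among those on N3. Beside it stands the imine `C/[N:5]=[CH:8]/c1ccncc1`: N5 carries a methyl group and a double bond to C8, and C8 carries one hydrogen and a pyridine ring, attached para to the ring nitrogen. The right side holds `[BH2:6][NH2:3]`, with two hydrogens on B6, two on N3 and no formal charges, and the amine `C[NH:5][CH2:8]c1ccncc1`. On the product side, H3-N5 and H6-C8 are new bonds, while H3-N3 and B6-H6 are gone. H3 passes from N3 to N5, and H6 passes from B6 to C8. C8-N5 drops to a single bond. N5 bears the methyl group, C8 and the former H3, and C8 is a methylene carbon that bears the former H6, its original hydrogen and the pyridine ring. One set of geometries, optimised at B3LYP-D3(BJ)/def2-SVP, serves both levels; reaction energies are differences between the separate, relaxed molecules of the two sides; the comparison is of electronic energies in the gas phase. The reaction energy of this step is -24.8 kcal/mol at B3LYP-D3(BJ)/def2-SVP, -24.3 kcal/mol at B3LYP-D3(BJ)/def2-TZVP: a shift of +0.5 kcal/mol. Among the 127 steps counted for this class, the shift has a median of +1.1 kcal/mol, eight of ten from +0.5 kcal/mol to +1.8 kcal/mol; this step is among those counted and lies at the lower end of that span. As to a further step of the class, add 1.1 kcal/mol to its reaction energy at B3LYP-D3(BJ)/def2-SVP to estimate the one at B3LYP-D3(BJ)/def2-TZVP, give or take 0.7 kcal/mol (how far the span above reaches from its median); that margin is on the change of level alone. This step by the rule: -24.8 kcal/mol plus 1.1 kcal/mol comes to -23.7 kcal/mol, where B3LYP-D3(BJ)/def2-TZVP gives -24.3 kcal/mol; 0.6 kcal/mol apart, inside the margin.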